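`C[C:3](=[O:8])[O:4][C@@H:1](C(=O)C(F)(F)F)[CH3:2]>>C[C:3]([OH:8])=[O:4].O=C(C(F)(F)F)[CH:1]=[CH2:2]`

`COC(=O)c1ccc([C@H:1]([CH3:2])[O:4][C:3](C)=[O:8])cc1>>COC(=O)c1ccc([CH:1]=[CH2:2])cc1.C[C:3](=[O:4])[OH:8]`

The two reactions drawn here belong to one class: read from left to right, each is an ester pyrolysis (syn elimination of an acid from a carboxylic or carbonic ester).

The single change between the two structures is the group on C1: the trifluoroacetyl member carries a trifluoroacetyl group there, joined through its carbonyl carbon, and the 4-(methoxycarbonyl)phenyl member carries a benzene ring with a methoxycarbonyl group para to C1. The rest of the drawing is common to the two. Each molecule is an acetate ester of a secondary alcohol: C1 bears one hydrogen, the methyl carbon C2 and the ester oxygen O4, and O4 is joined to the acyl carbon C3, which bears a methyl group and the carbonyl oxygen O8. In each reaction the H2-O8 bond forms, the H2-C2 bond breaks and the C1-O4 bond breaks. The C2-C1 bond rises to a double bond, the O4-C3 bond rises to a double bond, and the C3-O8 bond drops to a single bond. At the transition state the reacting atoms form a ring of six atoms. The changed group stands directly on a reacting atom: C1 is an end of the bond that breaks to O4 and of the new double bond to C2. Each reaction gives acetic acid, with the former H2 on O8, and an alkene. From the trifluoroacetyl member comes a vinyl ketone with a trifluoromethyl group on its carbonyl carbon; from the 4-(methoxycarbonyl)phenyl member comes a styrene with the methoxycarbonyl group para to the vinyl group.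

No lower barrier is named where the two lie within 1.0 kcal/mol; the kind of energy and the level stay the same throughout: electronic energy, at B3LYP-D3(BJ)/def2-SVP; for either member a barrier is the height above the reactant at its lowest located minimum; each structure is the one optimised in the gas phase, with the solvent model added by a single-point calculation.

In the gas phase, the trifluoroacetyl member has a barrier of 47.1 kcal/mol and the 4-(methoxycarbonyl)phenyl member one of 43.9 kcal/mol: the 4-(methoxycarbonyl)phenyl member has the lower barrier, by 3.2 kcal/mol.

The trifluoroacetyl member comes to a barrier of 47.5 kcal/mol in a conductor-like polarizable continuum model of acetonitrile, the 4-(methoxycarbonyl)phenyl member to one of 43.3 kcal/mol; the 4-(methoxycarbonyl)phenyl member's is the lower by 4.2 kcal/mol.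

The barriers move by +0.4 kcal/mol for the trifluoroacetyl member and by -0.6 kcal/mol for the 4-(methoxycarbonyl)phenyl member between the gas phase and the conductor-like model of acetonitrile: the gap (the 4-(methoxycarbonyl)phenyl member's barrier less the trifluoroacetyl member's) goes from -3.2 kcal/mol to -4.2 kcal/mol and so moves by 1.0 kcal/mol.

With 195 pairs of 216 reactions of this class counted, barriers move by 0.6 kcal/mol in the median, gaps by 0.6 kcal/mol, each taken without its sign; in eight of ten pairs the gap moves by 1.4 kcal/mol at most; 136 of the pairs have a gap that is called in the gas phase: in the conductor-like model of acetonitrile the order is kept in 129 of these, turned round in none and too close to call in 7; this pair is among those counted.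

If a further pair of this class is in question, the estimate of the gap in the conductor-like model of acetonitrile is the gap in the gas phase, to within 1.4 kcal/mol in eight cases of ten; a single barrier moves no further here than a gap: 0.6 kcal/mol in the median against 0.6 kcal/mol; these numbers are on the change of medium alone, not on how true the continuum model is.

Here the gap moves by 1.0 kcal/mol, which is within the allowance of 1.4 kcal/mol; the order of the two holds, with the 4-(methoxycarbonyl)phenyl member the lower in the gas phase as in the conductor-like model of acetonitrile.

How often such an estimate holds was counted on some computed cases of the class; for further cases it may hold less often.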